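`CC(=O)c1ccc([C:9]#[C:3][CH2:5][O:2][S@@:1](C)=O)cc1`

The ring to keep in view is the one the reacting atoms form at the saddle point, five atoms in the order S1, O2, C5, C3, C9, in this reaction: `CC(=O)c1ccc([C:9]#[C:3][CH2:5][O:2][S@@:1](C)=O)cc1>>CC(=O)c1ccc([C:9](=[C:3]=[CH2:5])[S@:1](C)(=O)=[O:2])cc1`. Reading the two sides: C9-S1 forms and C5-O2 breaks, one bond made and one lost as drawn. S1 starts with O2, a second oxygen and a methyl group as neighbours, and it ends with C9 as a fourth neighbour. O2 stays on S1, and O2-S1 rises to a double bond. On the carbon chain, C3-C5 rises to a double bond and C9-C3 goes from triple to double, so C9, C3 and C5 make up an allene unit in the product. The benzene ring on C9 and its acetyl group carry through unchanged as drawn. As drawn, from left to right, this step is a [2,3] rearrangement of a propargyl sulfinate to an allenyl sulfone.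

Notes to self on the setup: the saddle point and the minima on both sides were optimised at B3LYP-D3(BJ)/def2-SVP, and every other level here is a single point on those structures. Open questions: how high is the barrier at that level, what is the reaction energy, and how far does each number differ from one level to the next? Barriers are counted from the reactant at its lowest located minimum; unless something else is named they are given in electronic energy, in the gas phase, at B3LYP-D3(BJ)/def2-SVP. The geometry's own level gives a 33.5 kcal/mol barrier in electronic energy above the reactant at its lowest located minimum at B3LYP-D3(BJ)/def2-SVP in the gas phase. Beside that barrier goes a reaction energy of 1.7 kcal/mol in electronic energy between the separate, relaxed molecules of the two sides at B3LYP-D3(BJ)/def2-SVP in the gas phase.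

Now the single points, one functional after another and, inside each, one basis set after another. Keep the sign with each reaction energy when copying these out. With the structures held, the first single point brings a 30.5 kcal/mol barrier in electronic energy above the reactant at its lowest located minimum at B3LYP-D3(BJ)/6-31G(d)//B3LYP-D3(BJ)/def2-SVP in the gas phase. Its companion is a reaction energy of -3.5 kcal/mol in electronic energy between the separate, relaxed molecules of the two sides at B3LYP-D3(BJ)/6-31G(d)//B3LYP-D3(BJ)/def2-SVP in the gas phase. Set against B3LYP-D3(BJ)/def2-SVP, B3LYP-D3(BJ)/6-31G(d)//B3LYP-D3(BJ)/def2-SVP lowers the barrier, counted from the reactant at its lowest located minimum, by 3.0 kcal/mol, both in electronic energy in the gas phase. Next in the same series, with another basis set, stands a 27.0 kcal/mol barrier in electronic energy above the reactant at its lowest located minimum at B3LYP-D3(BJ)/def2-TZVP//B3LYP-D3(BJ)/def2-SVP in the gas phase. Paired with it is a reaction energy of -12.6 kcal/mol in electronic energy between the separate, relaxed molecules of the two sides at B3LYP-D3(BJ)/def2-TZVP//B3LYP-D3(BJ)/def2-SVP in the gas phase. Set against B3LYP-D3(BJ)/def2-SVP, B3LYP-D3(BJ)/def2-TZVP//B3LYP-D3(BJ)/def2-SVP lowers the barrier, counted from the reactant at its lowest located minimum, by 6.5 kcal/mol, both in electronic energy in the gas phase.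

Then the second functional, again one basis set after the other. Its first entry is a 33.9 kcal/mol barrier in electronic energy above the reactant at its lowest located minimum at M06-2X/6-31G(d)//B3LYP-D3(BJ)/def2-SVP in the gas phase. The two sides carry a reaction energy of -0.2 kcal/mol in electronic energy between the separate, relaxed molecules of the two sides at M06-2X/6-31G(d)//B3LYP-D3(BJ)/def2-SVP in the gas phase. Set against B3LYP-D3(BJ)/def2-SVP, M06-2X/6-31G(d)//B3LYP-D3(BJ)/def2-SVP moves the barrier, counted from the reactant at its lowest located minimum, by 0.4 kcal/mol, which counts as about the same, both in electronic energy in the gas phase. The other basis set under this name comes to a 35.1 kcal/mol barrier in electronic energy above the reactant at its lowest located minimum at M06-2X/6-311+G(d,p)//B3LYP-D3(BJ)/def2-SVP in the gas phase. Written next to it goes a reaction energy of 1.6 kcal/mol in electronic energy between the separate, relaxed molecules of the two sides at M06-2X/6-311+G(d,p)//B3LYP-D3(BJ)/def2-SVP in the gas phase. Set against B3LYP-D3(BJ)/def2-SVP, M06-2X/6-311+G(d,p)//B3LYP-D3(BJ)/def2-SVP raises the barrier, counted from the reactant at its lowest located minimum, by 1.6 kcal/mol, both in electronic energy in the gas phase.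

Last comes the third functional, with one basis set only in these calculations. The saddle point here comes out with a 22.1 kcal/mol barrier in electronic energy above the reactant at its lowest located minimum at PBE0-D3(BJ)/def2-TZVP//B3LYP-D3(BJ)/def2-SVP in the gas phase. For the two sides the entry is a reaction energy of -15.6 kcal/mol in electronic energy between the separate, relaxed molecules of the two sides at PBE0-D3(BJ)/def2-TZVP//B3LYP-D3(BJ)/def2-SVP in the gas phase. Set against B3LYP-D3(BJ)/def2-SVP, PBE0-D3(BJ)/def2-TZVP//B3LYP-D3(BJ)/def2-SVP lowers the barrier, counted from the reactant at its lowest located minimum, by 11.4 kcal/mol, both in electronic energy in the gas phase. Outside that comparison, ωB97M-V/def2-TZVP, which benchmarks usually find more accurate, gives this step a barrier of 27.1 kcal/mol and a reaction energy of -12.0 kcal/mol on the same geometries. In electronic energy the step is therefore downhill, not uphill.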